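What the forecaster could see: the structures, the bonds that change, the level, the medium and what was asked. What it could not see: any number from the calculation. I start where it started, with the step as drawn: `CO[C:3]1=[C:8](OC)[C@H:2](O[Si](C)(C)C)[C:6]1=O>>CO[C:3](/[C:8](OC)=[CH:2]\O[Si](C)(C)C)=[C:6]=O`. The step drawn here, read from left to right, is an electrocyclic ring opening of a cyclobutenone to a vinylketene.

Reading the left side first. The reactant is a four-membered ring. Its ring atoms are C3, C8, C2 and C6. C6 bears the carbonyl oxygen. C2 bears one hydrogen and the trimethylsiloxy group, and it is the stereocentre. C3 and C8 each carry a methoxy group, and C3-C8 is drawn double. Now the right side. C6-C2 breaks and the ring is gone. C3-C8 drops to a single bond. C8-C2 rises to a double bond. C6-C3 rises to a double bond as well, and C6 keeps its carbonyl oxygen, which gives the ketene end. The stereocentre at C2 is gone on that side. Both methoxy groups stay on their carbons.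

The forecaster reasoned that all the substituents would push the same way. It expected the oxygen on C2 to stabilise the enol-ether character growing at that carbon. It thought the methoxy group on C8 would conjugate with the forming enol ether. It thought the methoxy group on C3 would help the ketene end through donation into the cumulated system, which is probably mistaken, as a pi donor on that carbon usually destabilises a ketene. It assumed that opening the ring would release energy along the way as well. The forecaster concluded that the barrier should lie somewhat below that of the unsubstituted ring. For the transition state the forecaster pictured the breaking bond stretched well beyond a single bond, with the new pi bonds only partly formed. It reasoned that the substituents would make the product relatively accessible. It judged that the transition state would be central, roughly midway in bond-breaking terms.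

Now to the calculation, and the conventions for what comes. Barriers are counted from the reactant at its lowest located minimum; unless something else is named they are given in free energy (harmonic, 1 M), in the gas phase, at ωB97M-V/def2-TZVP//B3LYP-D3(BJ)/def2-SVP. The shape of the path comes next. The path has a single stage. Read from left to right, the step carries a 15.8 kcal/mol reaction energy in free energy (harmonic, 1 M) between the separate, relaxed molecules of the two sides at ωB97M-V/def2-TZVP//B3LYP-D3(BJ)/def2-SVP in the gas phase. At this level the step is uphill overall, so the forecaster's guess that opening the ring would release energy does not hold.

Does a continuum medium move the climb? Going from the gas phase to a conductor-like polarizable continuum model of acetonitrile at B3LYP-D3(BJ)/def2-SVP, in electronic energy, moves the barrier, counted from the reactant at its lowest located minimum, by 0.7 kcal/mol, which counts as about the same. Going from the gas phase to the SMD (solvation model based on density) continuum model of acetonitrile at B3LYP-D3(BJ)/def2-SVP, in electronic energy, raises the barrier, counted from the reactant at its lowest located minimum, by 1.1 kcal/mol. The other liquid gets the same two treatments. Going from the gas phase to a conductor-like polarizable continuum model of toluene at B3LYP-D3(BJ)/def2-SVP, in electronic energy, moves the barrier, counted from the reactant at its lowest located minimum, by 0.4 kcal/mol, which counts as about the same. Going from the gas phase to the SMD (solvation model based on density) continuum model of toluene at B3LYP-D3(BJ)/def2-SVP, in electronic energy, moves the barrier, counted from the reactant at its lowest located minimum, by 0.9 kcal/mol, which counts as about the same.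

Now the height itself, level by level. With the saddle point and the minima on both sides kept as optimised at B3LYP-D3(BJ)/def2-SVP, the barrier in free energy (harmonic, 1 M) above the reactant at its lowest located minimum in the gas phase comes to 33.2 kcal/mol at B3LYP-D3(BJ)/def2-SVP, 37.7 kcal/mol at M06-2X/6-31G(d), 36.8 kcal/mol at M06-2X/def2-TZVP, 38.0 kcal/mol at ωB97X-D/def2-TZVP and 37.6 kcal/mol at ωB97M-V/def2-TZVP. The blind forecast of 24.0 kcal/mol for the barrier in free energy (harmonic, 1 M) above the reactant at its lowest located minimum at ωB97M-V/def2-TZVP//B3LYP-D3(BJ)/def2-SVP in the gas phase came out 13.6 kcal/mol too low.

On to the breaking bond. The reactant minimum side of the path opens with a C6-C2 distance of 1.57 Å at the reactant end of the path, and the saddle point stands at a C6-C2 distance of 2.20 Å at the transition state. The forecast of 2.12 Å for C6-C2 came out 0.08 Å too short, which counts as a hit.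

How far have the bonds come at that point? One definition is needed for this. By bond order is meant the Wiberg bond order in the IAO basis, by charge the IAO charge, at B3LYP-D3(BJ)/def2-SVP. Next, the charges on the two ends of the breaking bond. The carbonyl carbon goes from a charge of 0.31 e on C6 at the reactant end of the path to a charge of 0.33 e on C6 at the transition state. The siloxy-bearing carbon goes from a charge of 0.05 e on C2 at the reactant end of the path to a charge of -0.02 e on C2 at the transition state. Then the bonds themselves. The optimised structure has a C6-C2 bond order of 0.36, and C6-C2 stands at 64% of its change in bond order. Around it stand a C6-C3 bond order of 1.35, a C8-C2 bond order of 1.27 and a C3-C8 bond order of 1.22. That leaves the position of the saddle point on the path. The blind forecast that the transition state would be central does not hold: this is a late transition state.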